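How high is the barrier for opening this four-membered ring, and what exactly is that number counted from?

Let us begin with the drawing: `C[C:5]1=[CH:3][C:6](=O)[C@@:4]1(C)Cc1ccccc1>>C/[C:5]([CH:3]=[C:6]=O)=[C:4](\C)Cc1ccccc1`. C4 carries a methyl group and a benzyl group, and it is bonded to C6, the carbonyl carbon. C5 carries a methyl group, and C3 carries one hydrogen. These four carbons make up the ring. C6-C4 breaks, C3-C5 drops to a single bond, and both C5-C4 and C6-C3 rise to double bonds.

The step drawn here, read from left to right, is an electrocyclic ring opening of a cyclobutenone to a vinylketene.

Take the barrier as a forecaster would, from the structures alone. The forecaster reasoned that the barrier would depend on how far the ring must stretch before the new pi bonds begin to compensate. It reasoned that the methyl and benzyl groups on C4 would weaken the C6-C4 bond somewhat. The forecaster expected the methyl groups on C4 and C5 to stabilise the developing alkene. The carbonyl at C6 should lower the barrier as well.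

For the overall energy, the forecaster expected two effects to oppose each other. Loss of the four-membered ring and the new substituted alkene should favour the product. The cumulated double bonds of the ketene should cost energy. The forecaster concluded that this cost would win and leave the product above the reactant.

Now to your question. Energies are given in electronic energy at ωB97M-V/def2-TZVP//B3LYP-D3(BJ)/def2-SVP in the gas phase, unless something else is named, and a barrier is counted from the reactant at its lowest located minimum. The calculation gives the opening a 32.8 kcal/mol barrier in electronic energy above the reactant at its lowest located minimum at ωB97M-V/def2-TZVP//B3LYP-D3(BJ)/def2-SVP in the gas phase. The blind forecast of 28.0 kcal/mol for the barrier in electronic energy above the reactant at its lowest located minimum at ωB97M-V/def2-TZVP//B3LYP-D3(BJ)/def2-SVP in the gas phase was 4.8 kcal/mol too low.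

You also asked about the starting point. A second one is the minimum at the reactant end of the path. Counted that way, the same saddle point has a 31.7 kcal/mol barrier in electronic energy above the minimum at the reactant end of the path at ωB97M-V/def2-TZVP//B3LYP-D3(BJ)/def2-SVP in the gas phase.

Next, keep the geometries as they are and vary the level. On the geometries optimised at B3LYP-D3(BJ)/def2-SVP, the saddle point's and those of the minima on both sides, the barrier in electronic energy above the reactant at its lowest located minimum in the gas phase comes to 29.6 kcal/mol at B3LYP-D3(BJ)/def2-SVP, 29.6 kcal/mol at B3LYP-D3(BJ)/6-31G(d), 27.9 kcal/mol at B3LYP-D3(BJ)/def2-TZVP, 33.8 kcal/mol at ωB97X-D/6-311+G(d,p) and 32.8 kcal/mol at ωB97M-V/def2-TZVP.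

Each of these can also be set beside the level of the geometries. Staying with that functional, set against B3LYP-D3(BJ)/def2-SVP, B3LYP-D3(BJ)/6-31G(d)//B3LYP-D3(BJ)/def2-SVP moves the barrier, counted from the reactant at its lowest located minimum, by 0.0 kcal/mol, which counts as about the same, both in electronic energy in the gas phase, and set against B3LYP-D3(BJ)/def2-SVP, B3LYP-D3(BJ)/def2-TZVP//B3LYP-D3(BJ)/def2-SVP lowers the barrier, counted from the reactant at its lowest located minimum, by 1.7 kcal/mol, both in electronic energy in the gas phase. Changing the functional as well, set against B3LYP-D3(BJ)/def2-SVP, ωB97X-D/6-311+G(d,p)//B3LYP-D3(BJ)/def2-SVP raises the barrier, counted from the reactant at its lowest located minimum, by 4.2 kcal/mol, both in electronic energy in the gas phase.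

Last comes the medium. Going from the gas phase to a conductor-like polarizable continuum model of acetonitrile at B3LYP-D3(BJ)/def2-SVP, in electronic energy, raises the barrier, counted from the reactant at its lowest located minimum, by 1.8 kcal/mol, and going from the gas phase to the SMD (solvation model based on density) continuum model of acetonitrile at B3LYP-D3(BJ)/def2-SVP, in electronic energy, raises the barrier, counted from the reactant at its lowest located minimum, by 1.7 kcal/mol. With the other solvent, going from the gas phase to a conductor-like polarizable continuum model of toluene at B3LYP-D3(BJ)/def2-SVP, in electronic energy, moves the barrier, counted from the reactant at its lowest located minimum, by 0.9 kcal/mol, which counts as about the same, and going from the gas phase to the SMD (solvation model based on density) continuum model of toluene at B3LYP-D3(BJ)/def2-SVP, in electronic energy, moves the barrier, counted from the reactant at its lowest located minimum, by 0.8 kcal/mol, which counts as about the same.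

That leaves the place where the step leads. The path has a reaction energy in electronic energy between the minima at the two ends of the path at B3LYP-D3(BJ)/def2-SVP in the gas phase that comes to 2.8 kcal/mol. It also has a reaction energy in electronic energy between the minima at the two ends of the path at ωB97M-V/def2-TZVP//B3LYP-D3(BJ)/def2-SVP in the gas phase that comes to 4.3 kcal/mol. The opening has a reaction energy in electronic energy between the separate, relaxed molecules of the two sides at ωB97M-V/def2-TZVP//B3LYP-D3(BJ)/def2-SVP in the gas phase that comes to 3.9 kcal/mol. The blind forecast of 6.0 kcal/mol for the reaction energy in electronic energy between the separate, relaxed molecules of the two sides at ωB97M-V/def2-TZVP//B3LYP-D3(BJ)/def2-SVP in the gas phase was 2.1 kcal/mol too high.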